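Student: How close can someone get to the barrier and the transition state of this step from the drawn structures alone?

Tutor: Let us begin with what the forecaster could see, and what not. The forecaster saw the structures, the bonds that change, the level, the medium and the question. Every number of the calculation stayed hidden from it. Here is the step it looked at: `Cl[C:3]1=[CH:4]C[CH:8]=[CH:6]1.C1CC([CH:5]=[O:1])C1>>Cl[C:3]1=[CH:6][C@@H:8]2C[C@H:4]1[C@H:5](C1CCC1)[O:1]2`. As drawn, from left to right, this step is a hetero-Diels-Alder reaction of a diene with a heterodienophile. Partner A is `Cl[C:3]1=[CH:4]C[CH:8]=[CH:6]1`, which bears C3, C4, C6 and C8, and partner B is `[O:1]=[CH:5]C1CCC1`, which bears O1 and C5.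

Read the drawing with me. Partner A is a five-membered ring with chlorine on C3 and a methylene carbon linking C4 and C8. Partner B has C5 doubly bonded to O1, and C5 carries a cyclobutyl group. Two bonds form, C4-C5 and C8-O1. C3-C6 rises to a double bond, while C4-C3, C6-C8 and C5-O1 each drops to a single bond.

Now follow the forecaster's thinking. The forecaster argued that a carbonyl carrying only an alkyl group would be a poor dienophile, since nothing on it would lower its empty orbital. It reasoned that the ring diene should pay a low price to reach its reactive shape. From these two points it guessed a figure for the barrier. The forecaster thought the two forming bonds would be unequal. It reasoned that C5 would be the electrophilic end and C4 a nucleophilic site. The carbon-carbon bond should then form ahead and be the shorter one at the transition state. The oxygen end was expected to lag, since oxygen would bond to C8 only as charge built up. It guessed a length for each bond on this picture. The forecaster concluded that a moderately exothermic step with stretched forming bonds should have its transition state in the middle of the path.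

Let us take the calculation one thing at a time, energies to begin with. One convention comes in here: unless the sentence names something else, read every energy as enthalpy at M06-2X/def2-TZVP on geometries from B3LYP-D3(BJ)/def2-SVP in the gas phase and every barrier as measured from the separated molecules. For the two ends of the step, the calculation gives a -8.2 kcal/mol reaction energy between the separate, relaxed molecules of the two sides, in enthalpy at M06-2X/def2-TZVP//B3LYP-D3(BJ)/def2-SVP in the gas phase. Then comes the climb itself. The barrier in enthalpy above the separated molecules in the gas phase, always with the saddle point and the minima on both sides as optimised at B3LYP-D3(BJ)/def2-SVP, comes to 15.3 kcal/mol at B3LYP-D3(BJ)/def2-SVP, 15.5 kcal/mol at B3LYP-D3(BJ)/6-31G(d), 19.0 kcal/mol at M06-2X/6-311+G(d,p), 22.2 kcal/mol at ωB97X-D/def2-TZVP and 20.4 kcal/mol at M06-2X/def2-TZVP. The blind forecast of 25.0 kcal/mol for the barrier in enthalpy above the separated molecules at M06-2X/def2-TZVP//B3LYP-D3(BJ)/def2-SVP in the gas phase proved 4.6 kcal/mol too high.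

Turn to the geometry. The optimised saddle point has C4-C5 at 1.97 Å at the transition state. The forecast of 2.08 Å for C4-C5 proved 0.11 Å too long, which counts as a hit. For the carbon-oxygen bond, the same structure has C8-O1 at 2.05 Å. The forecast of 2.38 Å for C8-O1 proved 0.33 Å too long. For scale, the new bonds of the product stand at C4-C5 at 1.57 Å at the product end of the path and C8-O1 at 1.45 Å.

Reaching the saddle point costs each partner some distortion: the electronic distortion energy of partner B at B3LYP-D3(BJ)/def2-SVP in the gas phase, 15.2 kcal/mol, is smaller than that of partner A, 23.0 kcal/mol. Against that cost stands an electronic interaction energy of -24.1 kcal/mol between the two distorted partners at the transition state at B3LYP-D3(BJ)/def2-SVP in the gas phase. The frontier orbitals of the two partners come in here as well: the gap from the HOMO of partner B to the LUMO of partner A at B3LYP-D3(BJ)/def2-SVP, 6.0 eV, is larger than the gap from the HOMO of partner A to the LUMO of partner B at B3LYP-D3(BJ)/def2-SVP, 5.4 eV.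

Two terms need defining for what remains: by bond order is meant the Wiberg bond order in the IAO basis, by charge the IAO charge, at B3LYP-D3(BJ)/def2-SVP. Electrons pass between the partners on the way up: partner A has given up 0.23 e of charge at the transition state, and partner B has taken up 0.23 e of charge at the transition state. As for the shape of the route, the path has a single stage.

That leaves the look of the transition state. The bond order of C4-C5 at the transition state, 0.50, is larger than that of C8-O1, 0.35. In terms of progress, C4-C5 stands at 53% of its change in bond order at the transition state, and C8-O1 stands at 37% of its change in bond order. On average the two forming bonds stand at 45% of their change in bond order, with a synchronicity of 0.83 at the transition state. The blind forecast that the transition state would be central holds: this is a central transition state.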